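`[OH+]=C([CH:9]=[CH2:4])/[CH:8]=[CH:7]/c1ccc(C(F)(F)F)cc1`

One bond has to be made, C4-C7, and none is broken outright: C4-C9, C8-C7 and the carbon-oxygen bond each drop to a single bond, and the bond between C8 and the oxygen-bearing carbon rises to a double bond. In the reactant `[OH+]=C([CH:9]=[CH2:4])/[CH:8]=[CH:7]/c1ccc(C(F)(F)F)cc1`, a central carbon is double-bonded to an oxygen that bears a hydrogen and the formal positive charge. This central carbon is also bonded to C9 and C8. C9 is double-bonded to the methylene end C4, and C8 is double-bonded to C7, which carries a phenyl ring with a trifluoromethyl group in the para position. C4 and C7 are the two ends of a chain of five carbons, so joining them closes a ring. In the product `OC1=[CH:8][C@H:7](c2ccc(C(F)(F)F)cc2)[CH2:4][CH+:9]1`, that ring has five members, the hydroxyl group stands on the former central carbon, and the formal positive charge stands on C9. The step drawn here, read from left to right, is a Nazarov cyclisation.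

The saddle point and the minima on both sides were optimised at B3LYP-D3(BJ)/def2-SVP in the gas phase. How high is the barrier on these geometries, how far does the number differ from level to level, and what value does the reaction energy take at each level? Energies are given in electronic energy at B3LYP-D3(BJ)/def2-SVP in the gas phase, unless something else is named, and a barrier is counted from the reactant at its lowest located minimum. Each other level is a single point on these same geometries, taken one functional after another and one basis set after another.

For the opening single point, set against B3LYP-D3(BJ)/def2-SVP, B3LYP/6-31G(d)//B3LYP-D3(BJ)/def2-SVP moves the barrier, counted from the reactant at its lowest located minimum, by 0.9 kcal/mol, which counts as about the same, both in electronic energy in the gas phase. The next single point keeps that basis set, and set against B3LYP-D3(BJ)/def2-SVP, B3LYP-D3(BJ)/6-31G(d)//B3LYP-D3(BJ)/def2-SVP moves the barrier, counted from the reactant at its lowest located minimum, by 0.9 kcal/mol, which counts as about the same, both in electronic energy in the gas phase. A change of functional at the same basis set comes next, and set against B3LYP-D3(BJ)/def2-SVP, M06-2X/6-31G(d)//B3LYP-D3(BJ)/def2-SVP lowers the barrier, counted from the reactant at its lowest located minimum, by 3.5 kcal/mol, both in electronic energy in the gas phase. With that functional kept and the basis set changed, set against B3LYP-D3(BJ)/def2-SVP, M06-2X/def2-TZVP//B3LYP-D3(BJ)/def2-SVP lowers the barrier, counted from the reactant at its lowest located minimum, by 3.1 kcal/mol, both in electronic energy in the gas phase. The closing single point returns to the basis set of the optimisation, and set against B3LYP-D3(BJ)/def2-SVP, PBE0-D3(BJ)/def2-SVP//B3LYP-D3(BJ)/def2-SVP lowers the barrier, counted from the reactant at its lowest located minimum, by 4.2 kcal/mol, both in electronic energy in the gas phase.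

Now the barriers themselves, in the same sequence of levels. With the saddle point and the minima on both sides kept as optimised at B3LYP-D3(BJ)/def2-SVP, the barrier in electronic energy above the reactant at its lowest located minimum in the gas phase comes to 27.0 kcal/mol at B3LYP-D3(BJ)/def2-SVP, 27.9 kcal/mol at B3LYP/6-31G(d), 26.2 kcal/mol at B3LYP-D3(BJ)/6-31G(d), 23.6 kcal/mol at M06-2X/6-31G(d), 23.9 kcal/mol at M06-2X/def2-TZVP and 22.8 kcal/mol at PBE0-D3(BJ)/def2-SVP.

The reaction energy sets the relaxed product against the relaxed reactant. At the level of the optimisation, the step comes with a reaction energy of 16.0 kcal/mol in electronic energy between the separate, relaxed molecules of the two sides at B3LYP-D3(BJ)/def2-SVP in the gas phase. The opening single point returns a reaction energy of 17.8 kcal/mol in electronic energy between the separate, relaxed molecules of the two sides at B3LYP/6-31G(d)//B3LYP-D3(BJ)/def2-SVP in the gas phase. Its successor in the sequence carries a reaction energy of 15.7 kcal/mol in electronic energy between the separate, relaxed molecules of the two sides at B3LYP-D3(BJ)/6-31G(d)//B3LYP-D3(BJ)/def2-SVP in the gas phase. The change of functional brings a reaction energy of 12.0 kcal/mol in electronic energy between the separate, relaxed molecules of the two sides at M06-2X/6-31G(d)//B3LYP-D3(BJ)/def2-SVP in the gas phase. With the basis set changed, the step shows a reaction energy of 12.4 kcal/mol in electronic energy between the separate, relaxed molecules of the two sides at M06-2X/def2-TZVP//B3LYP-D3(BJ)/def2-SVP in the gas phase. The closing single point comes to a reaction energy of 9.3 kcal/mol in electronic energy between the separate, relaxed molecules of the two sides at PBE0-D3(BJ)/def2-SVP//B3LYP-D3(BJ)/def2-SVP in the gas phase.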